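How high is the barrier when a copper hydride adds to a terminal alkene? The step under study is this one: `[CuH:5]<-1<-2(<-[P:1](C)(C)c3c([P]1(C)C)cccc3)<-[CH:2](Cn1c3ccc([N+]([O-])=O)cc3c(n1Cc1ccccc1)=O)=[CH2:4]2>>[Cu:5]<-1(<-[P](c2c(cccc2)[P:1]1(C)C)(C)C)[C@@H:2](Cn1c2ccc(cc2c(=O)n1Cc1ccccc1)[N+](=O)[O-])[CH3:4]`. What happens here is the shift of a hydride from copper to the end carbon of a bound alkene. In the starting complex Cu5 carries bis(dimethylphosphino)benzene, and its phosphorus atoms close a five-membered chelate ring on the metal. The same metal also holds H5 directly and the alkene C2-C4 side-on. C4 is a terminal methylene carbon, while C2 bears one hydrogen and a side chain that ends in a fused ring system with a nitro group, a benzyl group and a ring carbonyl. In the drawing C4-H5 forms while Cu5-H5 and Cu5-C4 break. The drawing of the end of this step shows an alkyl copper complex: C2 holds Cu5 as a stereocentre, and C4 ends as a methyl group. The source of the energies and structures is OrbMol v2, which is a neural network potential; OrbMol v2 aims to copy ωB97M-V/def2-TZVPD, and a small network trained at that level on similar steps corrected energies and geometries alike.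

The drawing leaves several matters open. Which carbon takes H5, and did the calculation decide that? The direction of addition was fixed by the drawing and not found by the calculation, and the direction that puts Cu5 on C4 is not part of this account. Could another part of the molecule react instead? No other reactive group of the molecule was tested. Which spin state does the complex carry? The complex was computed as a singlet throughout. What happens to the vibrational energy of the moving atom? Zero-point energy is not part of the electronic energies, and a hydrogen moves in this step.

Three points describe the path, and the moving hydrogen comes first. In the starting form Cu5-H5 is 1.58 Å, at the top of the barrier 1.59 Å. C4-H5 is 1.71 Å at the top of the barrier and 1.09 Å in the final form. The metal and the end carbon come next. Cu5-C4 measures 2.05 Å at the top of the barrier, against 2.09 Å in the starting form and 2.97 Å in the final form. The former alkene bond follows. In the starting form C2-C4 is 1.37 Å, at the top of the barrier 1.43 Å, in the final form 1.53 Å. The remaining lengths concern the new alkyl bond and the chelate. In the final form Cu5-C2 measures 2.00 Å. Cu5-P1 is 2.26 Å at the top of the barrier and 2.25 Å in the final form.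

The energies complete the walk. Gas-phase electronic energy is meant, counted from the first minimum. The step passes over a 6.1 kcal/mol barrier. The path started from a single starting conformer. Counted from the start, the final form is 23.3 kcal/mol lower. The profile ends with 29.4 kcal/mol for the reverse step.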